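Which way round does the alkyne `[CH:8]#[C:4]CC` add to the diazo compound `COC(=O)[C:2](C#N)=[N+:3]=[N-:1]`, and how high is the barrier each way?

Start with what the drawing gives you. In the diazo compound, C2 carries a cyano group and an ester group. C2 is double-bonded to N3, and N3 is bonded to the terminal nitrogen, N1, which carries no group at all. The alkyne has two different ends as well: C4 carries an ethyl group, and C8 carries a single hydrogen. New bonds must join the two ends of one molecule to the two ends of the other, and two pairings are open.

On the path called substituted carbon at carbon, C2-C4 and N1-C8 form, giving `CC[C:4]1=[CH:8][N:1]=[N:3][C@:2]1(C#N)C(=O)OC`. On the path called substituted carbon at nitrogen, C2-C8 and N1-C4 form, giving `CC[C:4]1=[CH:8][C@@:2](C#N)(C(=O)OC)[N:3]=[N:1]1`. Both products share the remaining changes as drawn: C2-N3 drops to a single bond, and the triple bond between C4 and C8 becomes a double bond inside the ring. At each transition state the reacting atoms form a ring of five atoms, and in both transition states the ester carbonyl group is s-trans to the reacting C2-N3 double bond.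

Now, what might one foresee from the structures alone? The forecaster reasoned, probably mistakenly, that the cyano and ester groups should place the empty frontier orbital of the diazo compound largely on C2, when that orbital more likely lies mainly on N1 and N3. It reasoned that the ethyl group should give the filled frontier orbital of the alkyne its larger lobe on C8. On that reasoning, the forecaster expected the main interaction to join C2 and C8. It also thought that the ethyl group on C4 would press against the ester and cyano groups on approach to C2. The forecaster judged that the slender N1 end should meet C4 at small cost. The forecaster expected that the substituted carbon at nitrogen path would have the lower barrier.

Barriers are counted from the separated molecules; unless something else is named they are given in electronic energy, in the gas phase, at ωB97M-V/def2-TZVP//B3LYP-D3(BJ)/def2-SVP. As for the two barriers, the blind forecast that the substituted carbon at nitrogen path would have the lower barrier does not hold: the barrier in electronic energy above the separated molecules at ωB97M-V/def2-TZVP//B3LYP-D3(BJ)/def2-SVP in the gas phase on the substituted carbon at nitrogen path, 21.5 kcal/mol, and that on the substituted carbon at carbon path, 21.4 kcal/mol, are about the same. Put as a gap, the barrier in electronic energy above the separated molecules at ωB97M-V/def2-TZVP//B3LYP-D3(BJ)/def2-SVP in the gas phase of the substituted carbon at carbon path and that of the substituted carbon at nitrogen path lie 0.1 kcal/mol apart, which counts as about the same. The substituted carbon at carbon path and the substituted carbon at nitrogen path lie too close to name a winner.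

The two saddle points can still be set side by side in their structure. Bond orders are Wiberg bond orders in the IAO basis and charges are IAO charges, at B3LYP-D3(BJ)/def2-SVP. Begin with what the paths share: the transition state is early in both paths, and the two paths are about the same in the mean share of their change in bond order that the two forming bonds have made and the charge on C2, all at the transition state. The quantity that separates the two transition states is the synchronicity: the synchronicity at the transition state of the substituted carbon at carbon path, 0.89, is smaller than that at the transition state of the substituted carbon at nitrogen path, 1.00.

Next, look at the atoms that take up the new bonds. One transition state carries a charge of -0.01 e on N1 at the transition state of the substituted carbon at carbon path, a charge of -0.01 e on C4 and a charge of -0.23 e on C8. Its rival carries a charge of -0.03 e on N1 at the transition state of the substituted carbon at nitrogen path, a charge of -0.02 e on C4 and a charge of -0.23 e on C8.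

Then come the two ring products: the reaction energy in electronic energy between the separate, relaxed molecules of the two sides at ωB97M-V/def2-TZVP//B3LYP-D3(BJ)/def2-SVP in the gas phase on the substituted carbon at nitrogen path, -43.2 kcal/mol, and that on the substituted carbon at carbon path, -43.3 kcal/mol, are about the same. One comparison remains for the same two transition states: the barrier in electronic energy above the separated molecules at B3LYP-D3(BJ)/def2-SVP in the gas phase on the substituted carbon at nitrogen path, 16.4 kcal/mol, is higher than that on the substituted carbon at carbon path, 15.2 kcal/mol.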